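`C[N:7]1[C:6](=[O:3])[C:5](=[O:2])[C:10](C(F)(F)F)=[C:8]1C(F)(F)F>>C/[N:7]=[C:8](\C(F)(F)F)[C:10](C(F)(F)F)=[C:5]=[O:2].[C-:6]#[O+:3]`

`CC(=O)N(C)[C:10]1=[C:8](C(F)(F)F)[N:7](C)[C:6](=[O:3])[C:5]1=O>>CC(=O)N(C)[C:10](/[C:8](C(F)(F)F)=[N:7]/C)=[C:5]=O.[C-:6]#[O+:3]`

The two reactions drawn here belong to one class: read from left to right, each is a loss of carbon monoxide from a pyrrole-2,3-dione to an imidoylketene.

Same in the trifluoromethyl member and the acetyl(methyl)amino member: the reactant is a five-membered ring of one nitrogen and four carbons. Walking round it: N7, C6, C5, C10, C8, back to N7. N7 carries a methyl group and C8 a trifluoromethyl group. C6 and C5 are neighbouring carbonyl carbons, with O3 on C6, and C10 and C8 share the ring double bond.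

Two bonds break, N7-C6 and C6-C5, and C6 leaves the ring with O3 as carbon monoxide. No bond forms between atoms that were apart. The ring opens into a chain and its remaining bonds rearrange: N7-C8 rises to a double bond, C10-C8 drops to a single bond, and C5-C10 rises to a double bond; in the departing carbon monoxide, C6-O3 rises to a triple bond. C5 becomes the ketene carbon, bonded to C10 and to its oxygen.

The one change is the group on C10. In the trifluoromethyl member it is a second trifluoromethyl group, attached through its carbon. In the acetyl(methyl)amino member it is a nitrogen bearing a methyl and an acetyl group, attached through that nitrogen. C10 keeps all its neighbours and stands next to C5, which loses its bond to C6. The group stays on C10 in the product, an open-chain imidoylketene, which comes away with carbon monoxide.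

Gaps of 1.0 kcal/mol or less are left uncalled; the energies at both levels rest on the geometries optimised at B3LYP-D3(BJ)/def2-SVP; the numbers compared are electronic energies in the gas phase; a barrier means, for both members, the height above the reactant at its lowest located minimum.

At B3LYP-D3(BJ)/def2-SVP the barrier is 47.1 kcal/mol for the trifluoromethyl member and 49.8 kcal/mol for the acetyl(methyl)amino member; the gap is 2.7 kcal/mol, and the lower barrier is the trifluoromethyl member's.

The trifluoromethyl member comes to a barrier of 43.4 kcal/mol at ωB97M-V/def2-TZVP, the acetyl(methyl)amino member to one of 47.1 kcal/mol; the trifluoromethyl member's is the lower by 3.7 kcal/mol.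

From B3LYP-D3(BJ)/def2-SVP to ωB97M-V/def2-TZVP the trifluoromethyl member's barrier moves by -3.7 kcal/mol and the acetyl(methyl)amino member's by -2.7 kcal/mol; the acetyl(methyl)amino member's barrier less the trifluoromethyl member's makes a gap of +2.7 kcal/mol before the change and of +3.7 kcal/mol after, a move of 1.0 kcal/mol.

Taking the counted pairs of the class together, 218 pairs of 155 reactions, the sizes of the moves have these medians: 2.7 kcal/mol for a barrier, 0.4 kcal/mol for a gap; for eight of ten gaps the move is 1.0 kcal/mol or less; 152 of the pairs have a gap that is called at B3LYP-D3(BJ)/def2-SVP: at ωB97M-V/def2-TZVP the order is kept in 131 of these, turned round in none and too close to call in 21; this pair is among those counted.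

With a further pair of the class in view, the gap at B3LYP-D3(BJ)/def2-SVP stands for the gap at ωB97M-V/def2-TZVP, give or take 1.0 kcal/mol in eight cases of ten; the barriers themselves move at least twice as far: 2.7 kcal/mol in the median against 0.4 kcal/mol; these numbers leave aside how near either level comes to the truth.

This pair's gap moves by 1.0 kcal/mol, within the allowance of 1.0 kcal/mol; and the order stands: the lower barrier is the trifluoromethyl member's at B3LYP-D3(BJ)/def2-SVP and at ωB97M-V/def2-TZVP.

How often such an estimate holds was counted on some computed cases of the class; for further cases it may hold less often.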